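What do these two molecules become, and which atoms change their bonds?

Look at the drawing, `[CH:1]#[N+:5][NH-:9].C[C:4]([N+](=O)[O-])=[CH2:3]>>C[C@:4]1([N+](=O)[O-])[CH:1]=[N:5][NH:9][CH2:3]1`: a nitro group and a methyl group sit on C4, next to the methylene end C3.

As drawn, from left to right, this step is a 1,3-dipolar cycloaddition of a nitrile imine to an alkene.

On the left, C1 carries one hydrogen and is triple-bonded to N5, which bears a formal plus charge. N9, joined to N5, carries one hydrogen and a formal minus charge. The other molecule has its double bond between C3 and C4. The product is a neutral five-membered ring. C1-C4 and N9-C3 are the two new bonds. No bond is gone outright; C4-C3 drops to a single bond, and C1-N5 drops to a double bond. C4 now bears its methyl and nitro groups alongside C1 and C3, and it is drawn with a defined configuration.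

A reaction energy is the difference between the separate, relaxed molecules of the two sides; all energies are electronic energies in the gas phase; the geometries come from B3LYP-D3(BJ)/def2-SVP and stay the same at both levels.

This step's reaction energy reads -55.8 kcal/mol at B3LYP/def2-SVP and -61.6 kcal/mol at B3LYP-D3(BJ)/def2-SVP: the reaction energy shifts by -5.8 kcal/mol.

For this class (323 counted steps), the shift has a median of -7.1 kcal/mol, eight of ten from -9.2 kcal/mol to -5.6 kcal/mol; among those counted, this step lies inside that span.

For a further step in this class, its reaction energy at B3LYP/def2-SVP less 7.1 kcal/mol stands for the one at B3LYP-D3(BJ)/def2-SVP, with a margin of 2.1 kcal/mol, as far as that span reaches from the median; the margin is on the shift between the two levels alone, not on how accurate either level is.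

On this step: -55.8 kcal/mol less 7.1 kcal/mol gives -62.9 kcal/mol, against -61.6 kcal/mol at B3LYP-D3(BJ)/def2-SVP; the two values lie 1.3 kcal/mol apart, inside the margin.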